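`C[S@:9](=[O:6])[S:8][CH:5](c1ccco1)c1ccco1`

Two furan rings and one hydrogen, H5, sit on C5, each ring joined through the carbon next to its ring oxygen. The fourth bond of C5 goes to S8, and S8 links on to S9. S9 carries a methyl group and O6, drawn as a double bond from sulfur to oxygen, and the drawing marks S9 as a stereocentre. The reaction as drawn is `C[S@:9](=[O:6])[S:8][CH:5](c1ccco1)c1ccco1>>C[S:9][OH:6].c1coc([C:5](c2ccco2)=[S:8])c1`. The step drawn here, read from left to right, is a syn elimination of a thiosulfinate over five centres, giving a thiocarbonyl compound and a sulfenic acid. The chain C5, S8, S9, O6 runs through both sulfur atoms, and H5 on one end of it passes to the other end. H5-C5 breaks and H5-O6 forms. S8-S9 breaks as well, and that bond is the one link between the two parts of the molecule, so one molecule gives two. At the saddle point the reacting atoms H5, C5, S8, S9 and O6 form a ring of five atoms. On the carbon side, C5-S8 rises to a double bond: `[S:8]=[C:5](c1ccco1)c1ccco1` is the product in which C5 bears the two furan rings and S8 and no hydrogen. On the other side, S9-O6 drops to a single bond: in `C[S:9][OH:6]`, O6 bears the former H5 and S9, and S9 bears the methyl group and O6 and is no longer a stereocentre. Barriers from the reactant at its lowest located minimum, in electronic energy, in the gas phase, on geometries optimised at B3LYP-D3(BJ)/def2-SVP. This step's barrier is 21.3 kcal/mol at M06-2X/def2-TZVP and 23.4 kcal/mol at ωB97M-V/def2-TZVP: it moves by +2.1 kcal/mol. Computed alike, 96 steps of its class show a median move of +2.1 kcal/mol; eight of ten are found in the span from +1.8 kcal/mol to +2.2 kcal/mol: this step lies inside that span. Take what M06-2X/def2-TZVP gives for the barrier of a next step computed alike, add the class's median, and the result estimates the ωB97M-V/def2-TZVP barrier within an allowance of 0.3 kcal/mol: for eight of ten or more of the counted steps the allowance was enough. The bare distance between this step's two barriers is 2.1 kcal/mol; counting the median in, the sum is 23.4 kcal/mol, the distance 0.0 kcal/mol: within the allowance. This step is one of the 96 steps counted.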